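`[CH:8]#[N+:6][CH2-:3].C/[CH:7]=[CH:1]/C(F)(F)F>>C[C@H:7]1[CH:8]=[N:6][CH2:3][C@@H:1]1C(F)(F)F`

`[CH:8]#[N+:6][CH2-:3].C/[CH:7]=[CH:1]/C>>C[C@@H:7]1[CH:8]=[N:6][CH2:3][C@H:1]1C`

Read from left to right, both reactions drawn here are of one class: each is a 1,3-dipolar cycloaddition of a nitrile ylide to an alkene.

What stays the same in both reactions is the nitrile ylide, a chain of three atoms. C8 is a carbon with one hydrogen, triple-bonded to N6. N6 carries the formal positive charge and is singly bonded to C3, a methylene end with the formal negative charge. The alkene partner is also built the same way in both: it is drawn trans, C7 is double-bonded to C1, and C7 carries a methyl group.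

The ends of the ylide join the two alkene carbons: C8-C7 forms and C3-C1 forms. C7-C1 drops to a single bond, and the triple bond of the ylide ends up as a carbon-nitrogen double bond. No bond breaks as drawn.

The one group that is changed sits on C1: the trifluoromethyl member has a trifluoromethyl group there, and the methyl member has a methyl group. C1 is one end of the new C3-C1 bond, and the changed group stands directly on that reacting atom.

Each product is a five-membered cyclic imine, its ring made of C7, C8, N6, C3 and C1. N6 is double-bonded to C8, C7 bears its methyl group, and C1 bears the changed group.

For either member a barrier is the height above the separated molecules; the energies at both levels rest on the geometries optimised at B3LYP-D3(BJ)/def2-SVP; at 1.0 kcal/mol or less a gap counts as too close to call; electronic energy and the gas phase hold for every barrier here.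

The barriers at M06-2X/def2-TZVP are 4.5 kcal/mol for the trifluoromethyl member and 10.8 kcal/mol for the methyl member, a gap of 6.3 kcal/mol with the trifluoromethyl member as the lower.

At ωB97M-V/def2-TZVP the barrier is 4.5 kcal/mol for the trifluoromethyl member and 10.5 kcal/mol for the methyl member; between the two lies a gap of 6.0 kcal/mol, the trifluoromethyl member being the lower.

With the change of level the trifluoromethyl member's barrier moves by 0.0 kcal/mol and the methyl member's by -0.3 kcal/mol; with its sign, as the methyl member's barrier less the trifluoromethyl member's, the gap reads +6.3 kcal/mol and then +6.0 kcal/mol: a move of 0.3 kcal/mol.

Taking the counted pairs of the class together, 72 pairs of 93 reactions, 0.3 kcal/mol is the median size of a barrier's move and 0.2 kcal/mol that of a gap's; eight of ten gaps move by 0.4 kcal/mol or less; among the 62 pairs with a called gap at M06-2X/def2-TZVP the order is the same at ωB97M-V/def2-TZVP for 59, the other way round for none and too close to call for 3; this pair is among those counted.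

When a further pair of the class is taken up, what the gap is at M06-2X/def2-TZVP serves as the estimate at ωB97M-V/def2-TZVP, and 0.4 kcal/mol is what eight of ten keep within; a single barrier moves further, though by less than twice as much: 0.3 kcal/mol in the median against 0.2 kcal/mol; none of these numbers says how accurate either level is.

Here the gap moves by 0.3 kcal/mol and so lies within the 0.4 kcal/mol that eight of ten keep; the trifluoromethyl member has the lower barrier at M06-2X/def2-TZVP and at ωB97M-V/def2-TZVP alike: the order holds.

How often such an estimate holds was counted on some computed cases of the class; for further cases it may hold less often.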